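To the forecaster, the step looked like a shift of the methylamino group from one end of a three-carbon chain to the other. The drawn structures say what must happen. In the reactant `C/[C:5]([C:2](=[O:9])[NH:6]C)=[CH:4]/O` the nitrogen N6 is bonded to the carbonyl carbon C2, and C4 carries a hydroxyl group. In the product `C[C:5](=[C:2]=[O:9])[CH:4](O)[NH:6]C` the nitrogen stands on C4 beside that hydroxyl group, and C2 is the central carbon of a ketene. N6-C4 forms and N6-C2 breaks. The carbons C2, C5 and C4 stay linked throughout, so the reacting atoms N6, C2, C5 and C4 close a ring of four atoms at the transition state.

The forecaster reasoned that such a closed four-centre migration would lack a good orbital pathway. It reasoned that the nitrogen lone pair would have to be withdrawn from its conjugation with the amide carbonyl group and turned toward the other end of the chain. The barrier was therefore expected to be very high. For the geometry, the forecaster pictured the nitrogen bridging the two carbons roughly symmetrically, though it should sit somewhat closer to the carbon that it leaves. The forecaster argued that the strong amide bond would lengthen only moderately before the new bond starts to take over. The forecaster thought that giving up amide conjugation for a ketene and a conjugated enol for an isolated tetrahedral carbon should place the product well above the reactant. The transition state should on that reasoning come late, with the ketene end and the pyramidal carbon already substantially developed.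

The geometry comes before the energy. At the saddle point the calculation gives N6-C4 at 2.08 Å and N6-C2 at 1.52 Å at the transition state. The ends of the path set the scale for these two values: the calculation gives an N6-C2 distance of 1.41 Å at the reactant end of the path and an N6-C4 distance of 1.45 Å at the product end of the path. How far the bonding has changed is a question for bond orders; the bond orders are of Wiberg's kind, in the IAO basis and the charges are IAO charges, at B3LYP-D3(BJ)/def2-SVP. The calculation finds an N6-C4 bond order of 0.40 at the transition state and an N6-C2 bond order of 0.86. In terms of progress, N6-C4 has covered 39% of the way to its product bond order, while N6-C2 has covered 22% of the way to its product bond order. For the pair, on average the two forming and breaking bonds stand at 30% of their change in bond order. The carbon skeleton of the ring shows a C5-C4 bond order of 1.22 and a C2-C5 bond order of 1.30.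

The height of the saddle point remains to be asked. As to convention, barriers are counted from the minimum at the reactant end of the path; unless something else is named they are given in electronic energy, in the gas phase, at ωB97M-V/def2-TZVP//B3LYP-D3(BJ)/def2-SVP. The calculation gives a 54.2 kcal/mol barrier in electronic energy above the minimum at the reactant end of the path at ωB97M-V/def2-TZVP//B3LYP-D3(BJ)/def2-SVP in the gas phase. For the step as a whole it gives a reaction energy of 24.5 kcal/mol in electronic energy between the minima at the two ends of the path at ωB97M-V/def2-TZVP//B3LYP-D3(BJ)/def2-SVP in the gas phase.

The verdicts can now be taken item by item. On the barrier: the blind forecast of 55.0 kcal/mol for the barrier in electronic energy above the minimum at the reactant end of the path at ωB97M-V/def2-TZVP//B3LYP-D3(BJ)/def2-SVP in the gas phase came out 0.8 kcal/mol too high, which counts as a hit. On the new bond: the blind forecast of 1.95 Å for N6-C4 at the transition state came out 0.13 Å too short, which counts as a hit. On the amide bond: the forecast of 1.85 Å for N6-C2 came out 0.33 Å too long. On the position of the saddle point along the path: the blind forecast that the transition state would be late does not hold: the transition state is early.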